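In `CC[C@H:1]1[S:2][CH:7]=[C:3]1C>>CC/[CH:1]=[C:3](\C)[CH:7]=[S:2]`, an ethyl group and one hydrogen sit on C1, a stereocentre as drawn, a methyl group sits on the adjacent ring carbon C3, and C7 carries one hydrogen. The step drawn here, read from left to right, is a four-electron ring opening of a 2H-thiete. The reactant is a four-membered ring of C1, S2, C7 and C3, with sulfur as its one heteroatom and a carbon-carbon double bond between C7 and C3. The product is an open-chain thioaldehyde with S2 at the end of the chain. The S2-C1 bond breaks, and no new pair of atoms becomes bonded; the remaining changes are changes of drawn bond order between atoms that are already joined. S2-C7 rises to a double bond, giving the thioaldehyde group at C7. C3-C1 rises to a double bond. C7-C3 drops to a single bond and links the two double bonds of the product. C1 is no stereocentre on the product side, where the new double bond is drawn with the ethyl group cis to the methyl group. Throughout this class one molecule becomes another; a reaction energy here is the product side's energy less the reactant side's, taken between the reactant and the product, each at its lowest located minimum; the level is B3LYP-D3(BJ)/def2-SVP in the gas phase, for geometries and harmonic frequencies too; free energies are for ideal gases at 298.15 K, each species at 1 atm. In electronic energy the reaction energy is -7.9 kcal/mol, in free energy -8.9 kcal/mol: this step's correction comes to -1.0 kcal/mol. -1.3 kcal/mol is the entropy term by itself: with the count of molecules unchanged, translation carries over and rotation nearly so; the rest of the correction, +0.3 kcal/mol, is zero-point energy and thermal enthalpy. Across all classes, over 14,077 computed steps in which one molecule becomes another (none larger than 26 non-hydrogen atoms), around a median of 0.0 kcal/mol, four in five of the corrections lie from -1.7 kcal/mol to +2.8 kcal/mol; so a step of no known class is estimated by its electronic reaction energy unchanged, with 2.8 kcal/mol as the margin. -0.9 kcal/mol is the median correction of 52 counted steps of this one class; four in five of them lie from -1.5 kcal/mol to -0.2 kcal/mol; the step told here stands inside that range. The reaction energy in free energy of a further step of this class is estimated by its electronic reaction energy less 0.9 kcal/mol, the margin being 0.7 kcal/mol (how far that range reaches from its median); neither margin says how accurate a reaction energy is at this level: each measures the spread of the correction. Worked on this step, the rule by the count of molecules keeps -7.9 kcal/mol; computed: -8.9 kcal/mol; 1.0 kcal/mol apart, inside the count's margin of 2.8 kcal/mol. The class's rule on this step: -7.9 kcal/mol less 0.9 kcal/mol gives -8.8 kcal/mol, 0.1 kcal/mol from the computed -8.9 kcal/mol, inside the class's margin of 0.7 kcal/mol; the nearer estimate is the class's.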